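`N#Cc1ccc([CH2:4][CH2:6][O:8][CH:3]=[O:1])cc1>>N#Cc1ccc([CH:4]=[CH2:6])cc1.[O:8]=[CH:3][OH:1]`

`C[Si](C)(C)C[CH2:4][CH2:6][O:8][CH:3]=[O:1]>>C[Si](C)(C)C[CH:4]=[CH2:6].[O:8]=[CH:3][OH:1]`

Each of the two reactions drawn here, read from left to right, is an ester pyrolysis (syn elimination of an acid from a carboxylic or carbonic ester).

The single change between the two structures is the group on C4: the 4-cyanophenyl member carries there a benzene ring with a cyano group para to the point of attachment, and the (trimethylsilyl)methyl member a methylene carbon bonded to a silicon atom with three methyl groups. In both members that group stands directly on a reacting atom, and C4 is an end of the bond H4-C4, which breaks. The remaining reacting atoms are common to both members. C4 is joined to C6, C6 to O8 and O8 to C3, and C3 carries the carbonyl oxygen O1, so each reactant is a formate ester of a primary alcohol. H4-O1 forms, while C6-O8 breaks in the same step. C4-C6 rises to a double bond, O8-C3 rises to a double bond, and C3-O1 drops to a single bond. At the transition state H4, O1, C3, O8, C6 and C4 form a ring of six atoms. The products are formic acid and an alkene whose C4 still carries the group that distinguishes the members, with C6 as its terminal methylene.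

One set of geometries, from B3LYP-D3(BJ)/def2-SVP, serves both levels; at 1.0 kcal/mol or less a gap counts as too close to call; both members' barriers are counted from the reactant at its lowest located minimum; electronic energy and the gas phase hold for every barrier here. The 4-cyanophenyl member comes to a barrier of 44.8 kcal/mol at B3LYP-D3(BJ)/def2-SVP, the (trimethylsilyl)methyl member to one of 49.3 kcal/mol: the two lie 4.5 kcal/mol apart, and the 4-cyanophenyl member has the lower barrier. At B3LYP-D3(BJ)/def2-TZVP the barrier is 44.8 kcal/mol for the 4-cyanophenyl member and 47.6 kcal/mol for the (trimethylsilyl)methyl member; between the two lies a gap of 2.8 kcal/mol, the 4-cyanophenyl member being the lower. The barriers move by 0.0 kcal/mol for the 4-cyanophenyl member and by -1.7 kcal/mol for the (trimethylsilyl)methyl member between B3LYP-D3(BJ)/def2-SVP and B3LYP-D3(BJ)/def2-TZVP: the gap (the (trimethylsilyl)methyl member's barrier less the 4-cyanophenyl member's) goes from +4.5 kcal/mol to +2.8 kcal/mol and so moves by 1.7 kcal/mol. Over 157 counted pairs, made of 169 reactions of this class, the same change of level moves a barrier by 1.2 kcal/mol in the median and a pair's gap by 0.5 kcal/mol, sizes without sign; eight of ten gaps move by 1.2 kcal/mol or less; among the 105 pairs with a called gap at B3LYP-D3(BJ)/def2-SVP the order is the same at B3LYP-D3(BJ)/def2-TZVP for 94, the other way round for none and too close to call for 11; this pair is among those counted. Where a further pair of the class comes in, the gap at B3LYP-D3(BJ)/def2-SVP carries over to B3LYP-D3(BJ)/def2-TZVP as it is, within 1.2 kcal/mol in eight cases of ten; a single barrier is another matter: its median move, 1.2 kcal/mol, is at least twice the gap's, 0.5 kcal/mol; none of these numbers says how accurate either level is. This pair's own move of the gap, 1.7 kcal/mol, lies beyond the 1.2 kcal/mol of eight in ten; and the order stands: the lower barrier is the 4-cyanophenyl member's at B3LYP-D3(BJ)/def2-SVP and at B3LYP-D3(BJ)/def2-TZVP.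

How often such an estimate holds was counted on some computed cases of the class; for further cases it may hold less often.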